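`C[C:2](C)([C:9](=O)O)[C@H:3](C)N`

Groups at the reacting atoms, as drawn: C2 is a quaternary carbon with two methyl groups and the carboxylic acid carbon C9 on it, and C3 next door holds a methyl group, an amino group and H3, in `C[C:2](C)([C:9](=O)O)[C@H:3](C)N>>C[C:2](C)=[C:3](C)N.O=[CH:9]O`. Sorted by what happens to the bonds, this step stands with steps that start from one molecule, from two public data sets, recomputed alike, in which likewise a carbon-hydrogen bond forms, a carbon-carbon bond breaks, a carbon-hydrogen bond breaks and a carbon-carbon single bond becomes a double bond. Of a structure only the changing bonds, and which of them have an atom in common, decide on membership; 10 non-hydrogen atoms is the largest member's size.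

The reactant is a beta-amino acid with C3 as its stereocentre, and one molecule gives two: the enamine `C[C:2](C)=[C:3](C)N` and formic acid `O=[CH:9]O`. C2-C9 breaks, which detaches the acid group from the carbon skeleton. C3-H3 breaks as well, and C9-H3 forms, with H3 passing from C3 to the acid carbon. In the reactant C3 and C9 are both bonded to C2 and have no bond between them. At the saddle point C2, C3, H3 and C9 form a ring of four atoms. C2-C3 rises to a double bond. New in the enamine is that double bond, with two methyl groups on C2 and the methyl and amino groups on C3, and the stereocentre at C3 is gone. New in formic acid is C9-H3: where C9 held C2, it now holds H3, beside its two oxygens.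

Geometries from B3LYP-D3(BJ)/def2-SVP; on them electronic energies in the gas phase, barriers from the minimum at the reactant end of the path. The barrier of this step: 70.6 kcal/mol at M06-2X/def2-TZVP; 69.4 kcal/mol at ωB97M-V/def2-TZVP; the move, -1.2 kcal/mol. For that change the class's median is +0.2 kcal/mol over 309 steps computed alike; eight of ten lie between -1.6 kcal/mol and +1.3 kcal/mol; this step lies inside that span. In the median the class hardly moves, by +0.2 kcal/mol: what matters is the allowance; take the barrier at M06-2X/def2-TZVP of a next step computed alike and add the median of its class; the barrier at ωB97M-V/def2-TZVP should lie within 1.8 kcal/mol of that: of the steps counted, eight of ten or more bear that out. With nothing added this step's barriers at M06-2X/def2-TZVP and at ωB97M-V/def2-TZVP lie 1.2 kcal/mol apart; with the median added the sum reads 70.8 kcal/mol and misses by 1.4 kcal/mol: within the allowance; here the barrier at M06-2X/def2-TZVP taken as it is lies nearer than the sum. The 309 steps counted include this step.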